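The ethyl member: `C=C/[C:6](CC)=[CH:1]\[CH:3]=[CH:8]/[CH3:4]>>C=C[C@@H:6](CC)/[CH:1]=[CH:3]\[CH:8]=[CH2:4]`
The trifluoromethyl member: `C=C/[C:6](C(F)(F)F)=[CH:1]\[CH:3]=[CH:8]/[CH3:4]>>C=C[C@@H:6](C(F)(F)F)/[CH:1]=[CH:3]\[CH:8]=[CH2:4]`

The two reactions shown share their class: either one, taken from left to right as drawn, is a [1,5]-sigmatropic hydrogen shift.

One swap separates the two drawings: the ethyl group of the ethyl member is a trifluoromethyl group in the trifluoromethyl member, on C6 in each. Left-hand side, either member: an open-chain triene. C6 carries the changed group, a vinyl group and a double bond to C1. C1 is singly bonded to C3, C3 is double-bonded to C8, and C8 is bonded to C4, a methyl carbon holding H4. Right-hand side, either member: again an open-chain triene, now with a saturated C6 that carries the changed group, the vinyl group, C1 and H4, and with a methylene end at C4. New on the right is H4-C6; gone is H4-C4. Along the chain, C4-C8 rises to a double bond and C3-C1 rises to a double bond, while C8-C3 drops to a single bond and C1-C6 drops to a single bond. Where the changed group sits: directly on C6 on both sides, an atom whose bonds change and the one bonded to H4 on the right. C4, bonded to H4 on the left, stands at the other end of the chain C6, C1, C3, C8, C4.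

Lower means further towards the negative; at 1.0 kcal/mol or less apart, two reaction energies are too close to call; only the level changes; the reaction energies stay electronic and in the gas phase; a reaction energy is, for both members, the difference between the reactant and the product, each at its lowest located minimum, left-hand side subtracted from right-hand side; reactants and products keep the structures optimised at B3LYP-D3(BJ)/def2-SVP, at whichever level their energy is computed.

For the reaction energy at B3LYP/def2-SVP the calculation returns 9.3 kcal/mol for the ethyl member and 7.7 kcal/mol for the trifluoromethyl member; the trifluoromethyl member's reaction energy is the lower of the two, by 1.6 kcal/mol.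

The reaction energies at B3LYP-D3(BJ)/def2-SVP are 8.8 kcal/mol (the ethyl member) and 7.3 kcal/mol (the trifluoromethyl member); the difference comes to 1.5 kcal/mol, and the lower value belongs to the trifluoromethyl member.

Subtracting the ethyl member's reaction energy from the trifluoromethyl member's gives the energy of a formal exchange: the trifluoromethyl member's reaction forwards, the ethyl member's backwards.

Between B3LYP/def2-SVP and B3LYP-D3(BJ)/def2-SVP the shifts in reaction energy are -0.5 kcal/mol for the ethyl member, -0.4 kcal/mol for the trifluoromethyl member; that takes the difference from -1.6 kcal/mol to -1.5 kcal/mol: a change of 0.1 kcal/mol.

Within the class (146 counted pairs from 105 reactions), this change of level shifts a reaction energy by 0.6 kcal/mol and the difference within a pair by 0.4 kcal/mol, median sizes; in eight pairs out of ten the difference changes by at most 0.8 kcal/mol; 77 pairs can be ranked at B3LYP/def2-SVP, and at B3LYP-D3(BJ)/def2-SVP the ranking is unchanged in 68, reversed in none and lost, as too close, in 9; that count includes this pair.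

If a further pair from the class is to be judged, the difference at B3LYP/def2-SVP serves as the estimate at B3LYP-D3(BJ)/def2-SVP, to within 0.8 kcal/mol eight times out of ten; the lower member stays the lower in 68 of 77 pairs that can be ranked; one reaction energy alone shifts by 0.6 kcal/mol in the median, more than the 0.4 kcal/mol of a difference but short of double; the accuracy of either level is not what these counts test.

This pair: a change of 0.1 kcal/mol in the difference, within the 0.8 kcal/mol that covers eight pairs in ten; the trifluoromethyl member stays the lower member, at B3LYP/def2-SVP and at B3LYP-D3(BJ)/def2-SVP.

How often such an estimate holds was counted on some computed cases of the class; for further cases it may hold less often.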